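Two ring groups sit right next to the reacting atoms in `Clc1ccc([C:7]#[N+:2][S-:4])cc1.c1coc([CH:3]=[CH2:9])n1>>Clc1ccc([C:7]2=[N:2][S:4][CH2:9][C@@H:3]2c2ncco2)cc1`. On `[S-:4][N+:2]#[C:7]c1ccc(Cl)cc1`, C7 carries a para-chlorophenyl group. On `[CH2:9]=[CH:3]c1ncco1`, C3 carries an oxazole ring, joined through the ring carbon that stands between the ring oxygen and the ring nitrogen.

Now the reacting parts. The chlorinated molecule is a nitrile sulfide, and its working part is a chain of three atoms: C7, N2 and S4. C7 is triply bonded to N2, N2 bears a formal plus charge, and S4 bears a formal minus charge and is bonded to N2 alone. The oxazole molecule has a vinyl group as its working part. C3 holds one hydrogen and the ring, and C9 is a methylene end with two hydrogens and a double bond to C3.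

The product tells us how the two pieces are joined. C7, one end of the chain, is bonded to C3, the vinyl carbon that bears the oxazole ring. S4, the other end, is bonded to C9, the methylene end. That closes a five-membered ring, which reads round as C7, N2, S4, C9 and C3. The formal charges are gone from the drawing, and N2 keeps its sulfur. C3 now carries four different groups: hydrogen, the oxazole ring, C7 and C9. It is drawn with one configuration. The chlorophenyl group stays on C7, and the oxazole ring stays on C3, both unchanged as drawn. How high is the barrier to this step?

Each number in a solvent rests on single points at the gas-phase geometries, in electronic energy at B3LYP-D3(BJ)/def2-SVP, and is set against the gas phase; the barrier is counted from the complex of the two partners; up to 0.5 kcal/mol counts as about the same. For this step the calculation gives a barrier of 12.3 kcal/mol in the gas phase. For acetonitrile, the conductor-like model raises the barrier by 1.6 kcal/mol; SMD raises it by 1.5 kcal/mol. For toluene, the conductor-like model raises the barrier by 0.8 kcal/mol; SMD raises it by 1.1 kcal/mol. In the conductor-like model the barrier comes out 0.8 kcal/mol higher in acetonitrile than in toluene. Charges are IAO charges. The labelled atoms are C7, N2 and S4 of the nitrile sulfide chain and C3 and C9 of the vinyl group; C7-C3 and S4-C9 are the new bonds at them, C7-N2 is drawn triple in the reactant and double in the product, and C3-C9 drops to a single bond. At the transition state the labelled atoms bear 0.14 e more charge, signs aside, than at the reactant end of the path. Take 100 steps computed alike whose labelled atoms bear over 0.10 e more charge, signs aside, at the transition state: acetonitrile in the conductor-like model lowers the barrier in 71 of them, leaves it about the same in 20 and raises it in 9; this step is among the 9 with the higher barrier; in SMD acetonitrile raises this step's barrier.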